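`O=[C:8]1[CH:1]=[C:6](c2ccccc2)[C@H:4]1C1OCCO1>>O=[C:8]=[CH:1]/[C:6](c1ccccc1)=[CH:4]/C1OCCO1`

`O=[C:8]1[CH:1]=[C:6](c2ccccc2)[C@@H:4]1Br>>O=[C:8]=[CH:1]/[C:6](c1ccccc1)=[CH:4]/Br`

The pair shown is made of two reactions of a single class: each time, from left to right as drawn, an electrocyclic ring opening of a cyclobutenone to a vinylketene.

Common to the 1,3-dioxolan-2-yl member and the bromo member: the left-hand side is a four-membered ring ketone, with one carbon-carbon double bond in the ring and a phenyl group on that double bond. Walking round the ring as drawn: C8 is the carbonyl carbon, C1 carries a hydrogen, C6 carries the phenyl group, and C4 links back to C8 and carries the group that varies. The right-hand side has no four-membered ring. It is an open chain, with the oxygen, C8 and C1 in a row as the ketene end, then C6, then C4 at the other end. Bond by bond, for both members: C8-C4 breaks. C8-C1 rises to a double bond. C6-C4 rises to a double bond. C1-C6 drops to a single bond. Note for later: the one changed group is the substituent on C4. In the 1,3-dioxolan-2-yl member it is a five-membered ring with two oxygens, attached through the carbon between those oxygens; in the bromo member it is a bromine atom. Either way it sits directly on an atom whose bonds change. On the left-hand side that atom is the ring carbon bonded to C8; on the right-hand side it is the end carbon of the new double bond C6-C4.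

The four reaction energies are electronic energies, computed for the gas phase; for both members the reaction energy is taken between the reactant and the product, each at its lowest located minimum, right-hand side less left-hand side; at neither level is a structure relaxed again: reactants and products stand as optimised at B3LYP-D3(BJ)/def2-SVP; reaction energies are ranked with their signs, the more negative being the lower, and not ranked at 1.0 kcal/mol or less apart.

At B3LYP-D3(BJ)/def2-SVP the 1,3-dioxolan-2-yl member shows a reaction energy of 2.3 kcal/mol, the bromo member one of 2.9 kcal/mol; with a difference of 0.6 kcal/mol no lower member is named.

At B3LYP-D3(BJ)/def2-TZVP the reaction energy of the 1,3-dioxolan-2-yl member is -1.0 kcal/mol and that of the bromo member 1.0 kcal/mol, so that the 1,3-dioxolan-2-yl member lies 2.0 kcal/mol lower.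

The difference, the bromo member's reaction energy less the 1,3-dioxolan-2-yl member's, is what a formal exchange would cost or give: the bromo member's reaction forwards together with the 1,3-dioxolan-2-yl member's backwards.

The 1,3-dioxolan-2-yl member's reaction energy shifts by -3.3 kcal/mol between B3LYP-D3(BJ)/def2-SVP and B3LYP-D3(BJ)/def2-TZVP; the bromo member's shifts by -1.9 kcal/mol: the difference goes from +0.6 kcal/mol to +2.0 kcal/mol, a change of 1.4 kcal/mol.

The count for this class covers 350 pairs built from 307 reactions: a reaction energy shifts by 1.9 kcal/mol in the median, a difference by 0.7 kcal/mol (sizes only); eight in ten differences change by 1.4 kcal/mol at most; ranking is possible at B3LYP-D3(BJ)/def2-SVP for 259 pairs: at B3LYP-D3(BJ)/def2-TZVP the ranking comes out the same in 220, opposite in none, too close to call in 39; the pairs counted for the class include this pair.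

If a pair is a new one of this class, the difference at B3LYP-D3(BJ)/def2-SVP is kept as the estimate at B3LYP-D3(BJ)/def2-TZVP, with 1.4 kcal/mol either way covering eight cases out of ten; in 220 of the 259 ranked pairs the lower member stays the same; for a single reaction energy the median shift is 1.9 kcal/mol: at least twice a difference's 0.7 kcal/mol; what is measured is the change of level, not the error of either level.

The rule, applied to this pair, misses by 1.4 kcal/mol, within the 1.4 kcal/mol allowed; at B3LYP-D3(BJ)/def2-SVP no lower member can be named, while at B3LYP-D3(BJ)/def2-TZVP the 1,3-dioxolan-2-yl member lies lower.

How often such an estimate holds was counted on some computed cases of the class; for further cases it may hold less often.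

B3LYP-D3(BJ)/def2-TZVP puts the reaction energies too low: on the same geometries ωB97M-V/def2-TZVP gives +3.4 kcal/mol for the bromo member and +2.4 kcal/mol for the 1,3-dioxolan-2-yl member. By those values the two reaction energies are too close to rank. In electronic energy the step for the 1,3-dioxolan-2-yl member is therefore uphill, not downhill.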